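Which bonds have to be made and broken, by atom label, in `N#C[C:7]1=[C:2](Oc2ccccc2)[C@@H:3]2O[C@H:4]1[CH:8]=[CH:5]2>>N#C[c:7]1[c:2](Oc2ccccc2)[cH:3]o[cH:4]1.[CH:5]#[CH:8]`?

The step drawn here, read from left to right, is a retro-Diels-Alder loss of an alkyne from a 7-oxanorbornadiene to a furan.

C3-C5 and C4-C8 break. The drawing marks no bond that forms between two atoms that stand apart in the reactant.

What holds these two bonds in the reactant? The molecule contains a five-membered ring with one oxygen in it, and a two-carbon bridge spans that ring. The bridge is C8-C5, a double bond as drawn. C5 hangs from C3 and C8 from C4, and C3 and C4 are the two ring carbons bonded to the ring oxygen.

What sits at the carbons involved? C3, C4, C5 and C8 each carry one hydrogen, and C3 and C4 are stereocentres. C2-C7 is the double bond of the ring. The phenoxy group stands on C2, through its oxygen, and the cyano group stands on C7.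

What stands on the product side? There are two molecules. One is the furan, built on C2, C3, C4, C7 and the ring oxygen, and it has no stereocentre. The other is ethyne, made of C5 and C8.

How do the remaining bonds read in the drawing of the products? Written with alternating bonds, the furan has C3-C2 and C7-C4 as double bonds, each having risen to a double bond. C2-C7 drops to a single bond. In ethyne, C8-C5 rises to a triple bond.

Everything here is at B3LYP-D3(BJ)/def2-SVP in the gas phase, the geometries and harmonic frequencies too; a reaction energy here is the product side's energy less the reactant side's, taken between the separate, relaxed molecules of the two sides; in this class one molecule becomes two.

The electronic reaction energy of this step, 22.6 kcal/mol, becomes 18.1 kcal/mol with zero-point energy: the correction amounts to -4.5 kcal/mol.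

The correction is a change in zero-point energy, the energy that every vibration keeps even at absolute zero: where one molecule splits, some of its vibrations turn into translation and rotation of the two parts, which takes from the product side's zero-point energy.

Taking every class together, over 8,144 computed steps in which one molecule becomes two, none larger than 24 non-hydrogen atoms, the corrections centre on a median of -3.8 kcal/mol, with four in five between -5.0 kcal/mol and -2.4 kcal/mol; without a class to go by, the estimate is the electronic reaction energy less 3.8 kcal/mol, give or take 1.4 kcal/mol.

For the 242 steps counted in this class alone the correction has a median of -3.8 kcal/mol and spans -4.4 kcal/mol to -3.0 kcal/mol in four cases of five; this step lies under that range.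

To estimate the reaction energy with zero-point energy of a further step of this class, take 3.8 kcal/mol off its electronic reaction energy and allow 0.8 kcal/mol, that range's farthest reach from its median; what the margin covers is the correction's spread, not the error of a reaction energy.

This step by the coarser rule: 18.8 kcal/mol, against 18.1 kcal/mol from the calculation, a gap of 0.7 kcal/mol, inside that rule's margin of 1.4 kcal/mol.

The class's rule yields 22.6 kcal/mol less 3.8 kcal/mol, that is 18.8 kcal/mol, and leaves 0.7 kcal/mol to the computed 18.1 kcal/mol: inside the class's margin of 0.8 kcal/mol; the two estimates are equally close; since the class's margin is the longer side of the class's range, a step beyond the end nearer the median can still lie inside that margin.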